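Two reactions are set side by side, and both start from one nitrogen chain, `C/[N:9]=[N+:6](\C)[N-:7]C(=O)C(F)(F)F`. As drawn, N9 carries a methyl group and a double bond to N6, N6 carries a second methyl group and the formal positive charge, and N7 carries the formal negative charge and a trifluoroacetyl group. The partner in the methyl member is `C[C:5]#[CH:2]`, with a methyl group on C5 and a hydrogen on C2. The partner in the methoxy member is `CO[C:5]#[CH:2]`, with a methoxy group on C5 and again a hydrogen on C2. The reaction of the methyl member is drawn as `C/[N:9]=[N+:6](\C)[N-:7]C(=O)C(F)(F)F.C[C:5]#[CH:2]>>C[N:9]1[N:6](C)[N:7](C(=O)C(F)(F)F)[CH:2]=[C:5]1C`. Two bonds form, N9-C5 and N7-C2, and the product `C[C:5]1=[CH:2][N:7](C(=O)C(F)(F)F)[N:6](C)[N:9]1C` is a ring of five atoms; the methoxy member gives `CO[C:5]1=[CH:2][N:7](C(=O)C(F)(F)F)[N:6](C)[N:9]1C`. The one change is the group on C5, an atom that gains a bond in the reaction.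

The forecaster reasoned that the trifluoroacetyl group would pull density out of the nitrogen framework. It argued that the reaction would then depend mainly on how well the alkyne could donate into the dipole's empty level. Methoxy was expected to donate strongly through an oxygen lone pair, whereas methyl was expected to donate only weakly. The forecaster concluded that the methoxy alkyne should be the better partner and that its transition state should lie lower. The forecaster also thought that C2 meeting the acylated N7 might let only part of that advantage come through. It guessed a clear but undramatic gap in favour of the methoxy member.

What follows is electronic energy at ωB97M-V/def2-TZVP on geometries from B3LYP-D3(BJ)/def2-SVP in the gas phase wherever nothing else is named, with each barrier counted from the separated molecules. The blind forecast that the methoxy member would have the lower barrier holds: the barrier in electronic energy above the separated molecules at ωB97M-V/def2-TZVP//B3LYP-D3(BJ)/def2-SVP in the gas phase for the methoxy member, 10.8 kcal/mol, is lower than that for the methyl member, 14.6 kcal/mol. In the calculation, the barrier in electronic energy above the separated molecules at ωB97M-V/def2-TZVP//B3LYP-D3(BJ)/def2-SVP in the gas phase of the methoxy member lies 3.8 kcal/mol below that of the methyl member. The blind forecast of 3.0 kcal/mol for the gap by which the methoxy member would lie below the other, both barriers taken in electronic energy above the separated molecules at ωB97M-V/def2-TZVP//B3LYP-D3(BJ)/def2-SVP in the gas phase, came out 0.8 kcal/mol too small, which counts as a hit.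

The group stands on C5. The next bond to ask about is N9-C5, the new bond at that atom. N9-C5 at the transition state of the methoxy member, 2.08 Å, is shorter than that bond at the transition state of the methyl member, 2.15 Å. The other new bond, at the terminal carbon C2, is N7-C2. N7-C2 at the transition state of the methyl member, 2.16 Å, is shorter than that bond at the transition state of the methoxy member, 2.27 Å. Inside one member the two new bonds can also be set against each other. N9-C5 at the transition state of the methyl member, 2.15 Å, and N7-C2, 2.16 Å, are about the same, and N7-C2 at the transition state of the methoxy member, 2.27 Å, is longer than N9-C5, 2.08 Å. Progress along each bond is read from bond orders: bond orders are Wiberg bond orders in the IAO basis, at B3LYP-D3(BJ)/def2-SVP. At the transition state of the methyl member, N9-C5 and N7-C2 are about equally far along, and N9-C5 and N7-C2 are about equally far along at the transition state of the methoxy member. The two members are about the same in the share of its change in bond order that N9-C5 has made and the share of its change in bond order that N7-C2 has made, all at the transition state. As for the place on the path, the transition state is early in both members. The step ends in the ring product of each member, and the reaction energy in electronic energy between the separate, relaxed molecules of the two sides at ωB97M-V/def2-TZVP//B3LYP-D3(BJ)/def2-SVP in the gas phase for the methyl member, -59.7 kcal/mol, is higher than that for the methoxy member, -69.9 kcal/mol.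

Does the N9-C5 distance at the transition state go along with the barrier in this pair?

In this pair the lower barrier in electronic energy above the separated molecules at ωB97M-V/def2-TZVP//B3LYP-D3(BJ)/def2-SVP in the gas phase goes with the shorter N9-C5 distance at the transition state.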